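I start with the drawing: `CC(=O)[CH:7]=[N+:3]=[N-:5].CC(C)OC[C:8]#[CH:2]>>CC(=O)[C@H:7]1[N:3]=[N:5][C:8](COC(C)C)=[CH:2]1`. C7 carries one hydrogen and the acetyl group, and it is bonded to N3, with N5 at the end of the chain. On the alkyne, C2 is the terminal carbon and bears a hydrogen. C8 bears the methylene group that leads through the ether oxygen to the isopropyl group. Two bonds form: C7-C2 and N5-C8. The drawn product holds a ring of five atoms. C7-N3 drops to a single bond. C2-C8 is drawn triple on the left and double on the right.

The step drawn here, read from left to right, is a 1,3-dipolar cycloaddition of a diazo compound to an alkyne.

I take the geometries of the saddle point and of the minima on both sides from B3LYP-D3(BJ)/def2-SVP. At the saddle point the reacting atoms form a ring of five atoms. The carbonyl group on C7 is s-trans, its oxygen on the side of its bond to C7 away from the double bond C7-N3. Every other level is a single point on these geometries. Two questions are open. How high is the barrier at each level? What shift does each level bring against the geometry's own level?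

Unless the sentence names something else, read every energy as electronic energy at B3LYP-D3(BJ)/def2-SVP in the gas phase and every barrier as measured from the separated molecules. I write down the starting values. The step has a barrier that comes to 13.0 kcal/mol above the separated molecules, in electronic energy at B3LYP-D3(BJ)/def2-SVP in the gas phase. For the two sides I note a reaction energy that comes to -48.4 kcal/mol between the separate, relaxed molecules of the two sides, in electronic energy at B3LYP-D3(BJ)/def2-SVP in the gas phase.

Now the first single point. The calculation has a barrier that comes to 17.7 kcal/mol above the separated molecules, in electronic energy at B3LYP/6-31G(d)//B3LYP-D3(BJ)/def2-SVP in the gas phase. The two sides stand at a reaction energy that comes to -45.1 kcal/mol between the separate, relaxed molecules of the two sides, in electronic energy at B3LYP/6-31G(d)//B3LYP-D3(BJ)/def2-SVP in the gas phase. Going from B3LYP-D3(BJ)/def2-SVP to B3LYP/6-31G(d)//B3LYP-D3(BJ)/def2-SVP, in electronic energy in the gas phase, raises the barrier, counted from the separated molecules, by 4.7 kcal/mol.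

I stay with that basis set for the next single point. Here the step has a barrier that comes to 11.3 kcal/mol above the separated molecules, in electronic energy at B3LYP-D3(BJ)/6-31G(d)//B3LYP-D3(BJ)/def2-SVP in the gas phase. I note a reaction energy that comes to -51.2 kcal/mol between the separate, relaxed molecules of the two sides, in electronic energy at B3LYP-D3(BJ)/6-31G(d)//B3LYP-D3(BJ)/def2-SVP in the gas phase. Going from B3LYP-D3(BJ)/def2-SVP to B3LYP-D3(BJ)/6-31G(d)//B3LYP-D3(BJ)/def2-SVP, in electronic energy in the gas phase, lowers the barrier, counted from the separated molecules, by 1.7 kcal/mol.

Now I change the functional. The saddle point now stands at a barrier that comes to 17.0 kcal/mol above the separated molecules, in electronic energy at ωB97X-D/6-311+G(d,p)//B3LYP-D3(BJ)/def2-SVP in the gas phase. For the two sides I have a reaction energy that comes to -51.0 kcal/mol between the separate, relaxed molecules of the two sides, in electronic energy at ωB97X-D/6-311+G(d,p)//B3LYP-D3(BJ)/def2-SVP in the gas phase. Going from B3LYP-D3(BJ)/def2-SVP to ωB97X-D/6-311+G(d,p)//B3LYP-D3(BJ)/def2-SVP, in electronic energy in the gas phase, raises the barrier, counted from the separated molecules, by 4.0 kcal/mol.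

I keep that functional and change the basis set. The calculation has a barrier that comes to 18.8 kcal/mol above the separated molecules, in electronic energy at ωB97X-D/def2-TZVP//B3LYP-D3(BJ)/def2-SVP in the gas phase. The two sides stand at a reaction energy that comes to -49.0 kcal/mol between the separate, relaxed molecules of the two sides, in electronic energy at ωB97X-D/def2-TZVP//B3LYP-D3(BJ)/def2-SVP in the gas phase. Going from B3LYP-D3(BJ)/def2-SVP to ωB97X-D/def2-TZVP//B3LYP-D3(BJ)/def2-SVP, in electronic energy in the gas phase, raises the barrier, counted from the separated molecules, by 5.8 kcal/mol.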